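Look at the two molecules as they are drawn. The imine `[H]/[N:4]=[CH:1]/C` has a methyl group and one hydrogen on C1, and its nitrogen N4 carries a single hydrogen. Propene, `[CH2:9]=[CH:5][CH3:7]`, has a terminal methylene carbon C9, a middle carbon C5 and a methyl carbon C7, and H7 is one of the hydrogens on C7. With labels the whole step is `[H]/[N:4]=[CH:1]/C.[CH3:7][CH:5]=[CH2:9]>>C[CH:1]([NH2:4])[CH2:9][CH:5]=[CH2:7]`.

What has to happen to reach `[CH2:7]=[CH:5][CH2:9][CH:1](C)[NH2:4]`? C1-C9 forms, N4-H7 forms and C7-H7 breaks. C9-C5 drops to a single bond, C5-C7 rises to a double bond, and C1-N4 drops to a single bond. Count the atoms involved: C1, N4, H7, C7, C5, C9. At the saddle point these reacting atoms form a ring of six.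

You now want a height for that saddle point, and a height needs a convention. Here it is: unless something else is named, an energy here is an electronic energy at B3LYP-D3(BJ)/def2-SVP in the gas phase, and a barrier is counted from the separated molecules. The saddle point and the minima on both sides of it were optimised at B3LYP-D3(BJ)/def2-SVP; every other level is a single point on those geometries.

How high is the climb at the geometry's own level? The calculation gives a barrier of 26.0 kcal/mol in electronic energy above the separated molecules at B3LYP-D3(BJ)/def2-SVP in the gas phase.

What does the number do when the level changes and the structures stay as they are? Take the nearest name in the list. There the calculation gives a barrier of 32.2 kcal/mol in electronic energy above the separated molecules at B3LYP/def2-SVP//B3LYP-D3(BJ)/def2-SVP in the gas phase. As a shift, set against B3LYP-D3(BJ)/def2-SVP, B3LYP/def2-SVP//B3LYP-D3(BJ)/def2-SVP raises the barrier, counted from the separated molecules, by 6.2 kcal/mol, both in electronic energy in the gas phase.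

And the remaining level? For it the calculation gives a barrier of 34.9 kcal/mol in electronic energy above the separated molecules at ωB97M-V/def2-TZVP//B3LYP-D3(BJ)/def2-SVP in the gas phase. As a shift once again, set against B3LYP-D3(BJ)/def2-SVP, ωB97M-V/def2-TZVP//B3LYP-D3(BJ)/def2-SVP raises the barrier, counted from the separated molecules, by 8.9 kcal/mol, both in electronic energy in the gas phase.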